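In the reactant `CCO[CH2:7][C:4][Cl:5]`, the ethoxy group sits through its oxygen on C7, and the chlorine atom Cl5 sits on the neighbouring carbon C4. The product as drawn is `CCO/[CH:7]=[CH:4]/[Cl:5]`. As drawn, from left to right, this step is a 1,2-shift of hydrogen in a singlet carbene.

The reactant is an open chain: the ethyl group is joined to the oxygen, the oxygen to C7, C7 to C4, and C4 to Cl5. C7 is a saturated carbon with four neighbours: the oxygen, C4, the named hydrogen H7 and a further hydrogen that carries no label. C4 is the carbene carbon. As drawn, it has two neighbours, C7 and Cl5, and it carries no hydrogen. The two reacting carbons are directly bonded, and the oxygen and the chlorine stand on opposite ends of that bond.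

Between the two drawn structures, H7 passes from C7 to C4, across that one bond. H7-C7 breaks and H7-C4 forms in the same step. C7-C4, a single bond in the reactant as drawn, rises to a double bond. The ethyl group and the oxygen are drawn alike on both sides, and Cl5 stays on C4.

What is new in the product is the carbon-carbon double bond between C7 and C4 and the bond from C4 to H7. Each end of the double bond now bears one hydrogen: C7 bears the ethoxy group beside its hydrogen, and C4 bears Cl5 beside the former H7.

Both barriers count from the reactant at its lowest located minimum, at B3LYP-D3(BJ)/def2-SVP in the gas phase, with geometries and harmonic frequencies of that level; in this class one molecule passes through the saddle point. Added here is the change in zero-point energy, the energy that a molecule's vibrations keep even at absolute zero. In electronic energy 5.7 kcal/mol, with zero-point energy 4.5 kcal/mol: this reaction's correction comes to -1.2 kcal/mol. 117 reactions of the class are counted: their median correction is -2.0 kcal/mol, and four of five run from -2.6 kcal/mol to -1.6 kcal/mol. For a further reaction of the class: its electronic barrier less 2.0 kcal/mol, margin 0.6 kcal/mol: enough in at least four of five counted reactions. 5.7 kcal/mol less 2.0 kcal/mol leaves 3.7 kcal/mol; computed: 4.5 kcal/mol; the gap, 0.8 kcal/mol, lies outside the margin.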